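`CCC[C:4]#[N+:7][CH-:2][C:1]1=[C:9]([CH3:5])CCC1`

A: What stays the same in both reactions is the core. Each molecule has a five-membered ring with a methyl group on one of its double-bonded carbons. The ring double bond joins C1 and C9, C5 is the methyl carbon on C9, and C1 carries C2, then N7, then C4. As drawn, N7 bears the positive charge and C2 the negative one. The propyl member is `CCC[C:4]#[N+:7][CH-:2][C:1]1=[C:9]([CH3:5])CCC1>>CCC/[CH:4]=[N:7]/[CH:2]=[C:1]1/CCC[C:9]1=[CH2:5]`, and the cyanomethyl member is `N#CC[C:4]#[N+:7][CH-:2][C:1]1=[C:9]([CH3:5])CCC1>>N#CC/[CH:4]=[N:7]/[CH:2]=[C:1]1/CCC[C:9]1=[CH2:5]`.

B: Which atoms does the step touch?

A: H5 passes from C5 to C4: H5-C5 breaks and H5-C4 forms. In the same step, C5-C9 rises to a double bond, C9-C1 drops to a single bond, C1-C2 rises to a double bond and C4-N7 drops from a triple to a double bond.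

B: And the one change between the members?

A: It is the group on C4, an atom that gains a bond. The carbon attached to C4 is a methylene in both members. The difference begins at the next atom out, where propyl continues with two further carbons and cyanomethyl ends in a cyano group.

B: Then two questions are open. What does the group do to the barrier, and what does it do at the transition state?

A: For the energies, here the level is ωB97M-V/def2-TZVP//B3LYP-D3(BJ)/def2-SVP in the gas phase, energies are told in electronic energy and a barrier is measured from the reactant at its lowest located minimum, save where something else is named. From the propyl member to the cyanomethyl member the barrier in electronic energy above the reactant at its lowest located minimum at ωB97M-V/def2-TZVP//B3LYP-D3(BJ)/def2-SVP in the gas phase goes up by 3.5 kcal/mol, from 17.0 kcal/mol to 20.5 kcal/mol. By bond order is meant the Wiberg bond order in the IAO basis, by charge the IAO charge, at B3LYP-D3(BJ)/def2-SVP.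

B: The group stands on C4. The next bond to ask about is H5-C4, alongside H5-C5. Where do they stand in the propyl member?

A: At the transition state of the propyl member, H5-C5 and H5-C4 are about equally far along.

B: And in the cyanomethyl member?

A: At the transition state of the cyanomethyl member, H5-C5 and H5-C4 are about equally far along.

B: Where along the path does each transition state sit?

A: The transition state is central in both members.

B: What about the charges on H5, C5 and C4, and how evenly the bonds change?

A: The two members are about the same in the mean share of their change in bond order that the two forming and breaking bonds have made, the charge on H5, the charge on C5, the charge on C4 and the synchronicity, all at the transition state.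

B: Where does each step end?

A: The products are `[CH2:5]=[C:9]1CCC/[C:1]1=[CH:2]/[N:7]=[CH:4]/CCC` and `[CH2:5]=[C:9]1CCC/[C:1]1=[CH:2]/[N:7]=[CH:4]/CC#N`, with the former H5 on C4 and a methylene end at C5. The reaction energy in electronic energy between the reactant and the product, each at its lowest located minimum at ωB97M-V/def2-TZVP//B3LYP-D3(BJ)/def2-SVP in the gas phase for the propyl member, -23.8 kcal/mol, is lower than that for the cyanomethyl member, -21.7 kcal/mol.

B: And the barriers at the level of the geometries alone?

A: The barrier in electronic energy above the reactant at its lowest located minimum at B3LYP-D3(BJ)/def2-SVP in the gas phase for the cyanomethyl member, 17.0 kcal/mol, is higher than that for the propyl member, 14.1 kcal/mol.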